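Two bonds have to change in `C[C:6](=O)[O:9]/[C:4](C)=[CH:2]\[C:7](c1ncco1)=[O:5]>>C[C:6](=O)[O:5]/[C:7](c1ncco1)=[CH:2]\[C:4](C)=[O:9]`: O5-C6 forms and O9-C6 breaks, and the acetyl group with its carbonyl carbon C6 passes from O9 to O5. The reactant is an enol acetate: C6 carries a methyl group and a carbonyl oxygen, and its single bond to O9 ties the acetyl group to the enol carbon C4. C4 bears a methyl group and is double-bonded to C2, a carbon with one hydrogen. C2 is joined by a single bond to C7, the ketone carbon, whose double bond goes to O5. The other substituent on C7 is an oxazole ring, attached through the ring carbon bonded to both the ring nitrogen and the ring oxygen. This heterocycle counts five ring atoms: three carbons, one nitrogen and one oxygen. The product is an enol acetate at the other end of the chain: O5-C7 drops to a single bond and C7-C2 rises to a double bond, with C7 now the enol carbon, and C2-C4 drops to a single bond and C4-O9 rises to a double bond, with C4 now a ketone carbon. A card (the numbers of one class's reactions, counted together) of this reaction's class rests on 35 reactions that we have computed ourselves; each is, as drawn, a 1,5-shift of an acyl group between the two oxygens of an enol ester of a 1,3-dicarbonyl compound; these reactions all start from an enol formate, acetate or other ester formed at the acetyl group of a 1,3-diketone, or an enol acetate formed at the formyl group of a 3-oxoaldehyde; their size: 14 to 23 non-hydrogen atoms in all. A barrier counts from the minimum at the reactant end of the path; all energies are electronic, at ωB97M-V/def2-TZVP//B3LYP-D3(BJ)/def2-SVP in the gas phase. The barriers on the card centre on a median of 14.5 kcal/mol and, for eight of ten, stay between 12.4 kcal/mol and 16.6 kcal/mol. How far the median of the others carries as an estimate, the members show: left out in turn and given it, they are missed by 1.1 kcal/mol on the mean; for 77% of them it lies within two kcal/mol. Made without this reaction, the estimate is 14.5 kcal/mol. Computed, this reaction's barrier comes to 15.6 kcal/mol. Of the card's barriers eight in ten fill a range, and this one lies inside it. The estimate came out 1.1 kcal/mol too low, a miss about as large as the card's mean error of 1.1 kcal/mol. At the saddle point, the card has O5-C6 between 1.67 Å and 1.78 Å in eight of ten reactions and estimates 1.75 Å; calculated: 1.75 Å; the card has O9-C6 between 1.68 Å and 1.80 Å in eight of ten reactions and estimates 1.76 Å; calculated: 1.76 Å.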